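I start with what is drawn. Both molecules are primary alcohols that give up dihydrogen: `N#C[C@H](O)[CH2:7][OH:6]>>[H][H].N#C[C@H](O)[CH:7]=[O:6]` for the cyano(hydroxy)methyl member, `N#CCC[CH2:7][OH:6]>>[H][H].N#CCC[CH:7]=[O:6]` for the 2-cyanoethyl member. The reacting atoms are H6, O6, C7 and H7. H6-H7 forms. C7-H7 breaks. O6-H6 breaks. O6-C7 rises to a double bond. At the transition state the reacting atoms form a ring of four atoms.

What is changed? Only the group on C7, an atom that gives up a bond. In `N#C[C@H](O)[CH2:7][OH:6]` the carbon next to C7 bears a cyano group and a hydroxyl group. In `N#CCC[CH2:7][OH:6]` two methylene units stand between C7 and the cyano group.

Now the estimate from the structures alone. The forecaster reasoned that H7 leaves with hydride character and that C7 would run short of electrons at the saddle point. It reasoned that a distant cyano group would pull on C7 only weakly. The forecaster argued that a cyano and a hydroxyl group on the neighbouring carbon would destabilise that carbon. The forecaster thought a contact from the neighbouring hydroxyl group to O6 might give some relief, but it reasoned that the reactant would already have such a contact. The 2-cyanoethyl member was therefore expected to have the lower barrier, by a margin the forecaster committed to.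

I need energies, and a convention comes with them: what follows is electronic energy at ωB97M-V/def2-TZVP on geometries from B3LYP-D3(BJ)/def2-SVP in the gas phase wherever nothing else is named, with each barrier counted from the minimum at the reactant end of the path. On the order of the two barriers, the blind forecast that the 2-cyanoethyl member would have the lower barrier holds: the barrier in electronic energy above the minimum at the reactant end of the path at ωB97M-V/def2-TZVP//B3LYP-D3(BJ)/def2-SVP in the gas phase for the 2-cyanoethyl member, 90.3 kcal/mol, is lower than that for the cyano(hydroxy)methyl member, 93.3 kcal/mol. The blind forecast of 2.0 kcal/mol for the gap by which the 2-cyanoethyl member would lie below the other, both barriers taken in electronic energy above the minimum at the reactant end of the path at ωB97M-V/def2-TZVP//B3LYP-D3(BJ)/def2-SVP in the gas phase, came out 1.0 kcal/mol too small, which counts as a hit. Put from one member to the other, the barrier in electronic energy above the minimum at the reactant end of the path at ωB97M-V/def2-TZVP//B3LYP-D3(BJ)/def2-SVP in the gas phase of the cyano(hydroxy)methyl member lies 3.0 kcal/mol above that of the 2-cyanoethyl member.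

I move on to the saddle points. A word on terms: by bond order is meant the Wiberg bond order in the IAO basis, at B3LYP-D3(BJ)/def2-SVP. The varied group sits on C7. I ask about C7-H7 at once. In the optimised structures C7-H7 at the transition state of the 2-cyanoethyl member, 1.47 Å, is longer than that bond at the transition state of the cyano(hydroxy)methyl member, 1.43 Å. Across the ring lies the bond from O6 to its hydrogen, where O6-H6 at the transition state of the cyano(hydroxy)methyl member, 1.43 Å, is longer than that bond at the transition state of the 2-cyanoethyl member, 1.39 Å. Then the rest, in one go: the two members are about the same in the H6-H7 distance, the mean share of their change in bond order that the three forming and breaking bonds have made and the synchronicity, all at the transition state.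

How far has each bond come within each member? In the calculation, C7-H7 is further along than H6-H7 at the transition state of the cyano(hydroxy)methyl member, and O6-H6 is further along than H6-H7 at the transition state of the cyano(hydroxy)methyl member. I turn to the other alcohol: C7-H7 is further along than H6-H7 at the transition state of the 2-cyanoethyl member, and at the transition state of the 2-cyanoethyl member, H6-H7 is less advanced than O6-H6. As for the place on the path, the transition state is central in both members.

Where does the step end? Computed end to end, the reaction energy in electronic energy between the minima at the two ends of the path at ωB97M-V/def2-TZVP//B3LYP-D3(BJ)/def2-SVP in the gas phase for the 2-cyanoethyl member, 24.4 kcal/mol, is lower than that for the cyano(hydroxy)methyl member, 26.4 kcal/mol.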